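What does this step do to its atoms, and what can it teach me about a further step of its class? Let us start with the drawing: `CC[N+:4](=[CH2:6])[O-:7].Clc1ccc([C:2]#[CH:5])cc1>>CC[N:4]1[CH2:6][CH:5]=[C:2](c2ccc(Cl)cc2)[O:7]1`. On the left stands the nitrone `CC[N+:4](=[CH2:6])[O-:7]`. Its N4 carries an ethyl group and the formal positive charge; it is singly bonded to O7, which carries the formal negative charge, and doubly bonded to C6, a methylene end. Beside it stands the alkyne `Clc1ccc([C:2]#[CH:5])cc1`, whose triple bond joins C5, which bears one hydrogen, to C2, which bears a para-chlorophenyl group. As drawn, from left to right, this step is a 1,3-dipolar cycloaddition of a nitrone to an alkyne. On the right stands a single molecule, `CC[N:4]1[CH2:6][CH:5]=[C:2](c2ccc(Cl)cc2)[O:7]1`, with a ring of five atoms in the order N4, C6, C5, C2, O7. Two bonds are new on this side: C6-C5 joins the methylene end to the alkyne carbon with the hydrogen, and O7-C2 joins the oxygen to the alkyne carbon with the aryl group. No bond is lost outright. C6-N4 drops to a single bond, and the triple bond C5-C2 becomes a double bond. The formal charges on N4 and O7 are gone from the product as drawn. The geometries come from B3LYP-D3(BJ)/def2-SVP and stay the same at both levels; a reaction energy is the difference between the separate, relaxed molecules of the two sides; electronic energies in the gas phase are used throughout. This step's reaction energy reads -48.7 kcal/mol at M06-2X/def2-TZVP and -50.8 kcal/mol at ωB97M-V/def2-TZVP; that is a shift of -2.1 kcal/mol. Within the class, over 416 counted steps, the shift has its median at -2.8 kcal/mol; -3.7 kcal/mol to -1.9 kcal/mol holds eight of ten; this step, one of those counted, lies inside that span. For a further step of this class, the class's rule gives its reaction energy at ωB97M-V/def2-TZVP as the one at M06-2X/def2-TZVP less 2.8 kcal/mol, with a margin of 0.9 kcal/mol, that span's farthest reach from its median; the margin tells how well the one level can stand in for the other in this class, not how accurate either is. Applied to this step, the rule turns -48.7 kcal/mol into -51.5 kcal/mol (less 2.8 kcal/mol); at ωB97M-V/def2-TZVP the calculation gives -50.8 kcal/mol, 0.7 kcal/mol away, inside the margin.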